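The isobutyl member is drawn as `CC(C)C/[C:8](=[CH:1]/[O:6][C:7](C)=O)[C:5](C)=[O:3]>>CC(C)C/[C:8]([CH:1]=[O:6])=[C:5](\C)[O:3][C:7](C)=O`, and the dimethoxymethyl member as `COC(OC)/[C:8](=[CH:1]/[O:6][C:7](C)=O)[C:5](C)=[O:3]>>COC(OC)/[C:8]([CH:1]=[O:6])=[C:5](\C)[O:3][C:7](C)=O`.

Each of the two reactions drawn here, read from left to right, is a 1,5-shift of an acyl group between the two oxygens of an enol ester of a 1,3-dicarbonyl compound.

The single change between the two structures is the group on C8: an isobutyl group in the isobutyl member, a dimethoxymethyl group in the dimethoxymethyl member. Each reactant is an enol ester in which C8 is double-bonded to C1, C1 carries one hydrogen and O6, and O6 is bonded to C7, the carbonyl carbon of an acetyl group. C8 also carries C5, the carbonyl carbon of a methyl ketone whose oxygen is O3. In both members O3-C7 forms and O6-C7 breaks, so the acetyl group ends up on O3. The drawn double bonds change places as well: C1-O6 and C5-C8 each rise to a double bond, while C8-C1 and O3-C5 each drop to a single bond. The varied group is bonded directly to C8, the middle carbon of the chain O3, C5, C8, C1, O6; C8 is two bonds from O3 and two bonds from O6. Each product is an enol ester on C5, which carries a methyl group and the acetylated O3, and C8 carries the varied group and the aldehyde carbon C1.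

Each structure is the one optimised in the gas phase, with the solvent model added by a single-point calculation; every barrier below is an electronic energy at B3LYP-D3(BJ)/def2-SVP; which barrier is the lower is said only for gaps over 1.0 kcal/mol; a barrier means, for both members, the height above the reactant at its lowest located minimum.

In the gas phase, the isobutyl member has a barrier of 16.6 kcal/mol and the dimethoxymethyl member one of 13.2 kcal/mol: the two lie 3.4 kcal/mol apart, and the dimethoxymethyl member has the lower barrier.

The isobutyl member comes to a barrier of 17.1 kcal/mol in a conductor-like polarizable continuum model of acetonitrile, the dimethoxymethyl member to one of 15.6 kcal/mol; the dimethoxymethyl member's is the lower by 1.5 kcal/mol.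

Set against the gas phase, the conductor-like model of acetonitrile moves the isobutyl member's barrier by +0.5 kcal/mol and the dimethoxymethyl member's by +2.4 kcal/mol: the gap (the dimethoxymethyl member's barrier less the isobutyl member's) goes from -3.4 kcal/mol to -1.5 kcal/mol and so moves by 1.9 kcal/mol.

Across 311 counted pairs of 235 reactions in this class, the sizes of the moves have these medians: 0.5 kcal/mol for a barrier, 0.3 kcal/mol for a gap; for eight of ten gaps the move is 0.8 kcal/mol or less; counted over the 175 pairs whose gap is called in the gas phase: the same order in the conductor-like model of acetonitrile in 149, the other order in none, too close to call in 26; the count takes in this pair too.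

As for a further pair of this class, the gap in the conductor-like model of acetonitrile is estimated as the gap in the gas phase, plus or minus 0.8 kcal/mol in eight cases of ten; a barrier by itself moves by 0.5 kcal/mol in the median, more than a gap (0.3 kcal/mol) but less than twice as far; the 0.8 kcal/mol comes from the spread of the gaps' moves and says nothing of the error of the continuum model.

Worked on this pair: a move of 1.9 kcal/mol, beyond the allowance of 0.8 kcal/mol; and the order stands: the lower barrier is the dimethoxymethyl member's in the gas phase and in the conductor-like model of acetonitrile.

How often such an estimate holds was counted on some computed cases of the class; for further cases it may hold less often.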